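A: Here is the step: `N#Cc1cccc([N+:2](=[CH2:9])[CH-:4]/[CH:7]=[CH:1]\[CH3:8])c1>>N#Cc1cccc([N:2]([CH3:9])/[CH:4]=[CH:7]\[CH:1]=[CH2:8])c1`. Start on the left. C8 is a methyl carbon and carries H8. C8 is bonded to C1, C1 is double-bonded to C7, and C7 is joined to C4, the carbon with the formal negative charge. N2 bears the formal positive charge. It is double-bonded to C9, a methylene end, and it also holds C4 and a benzene ring with a cyano group in the meta position.

B: Which bonds have to change?

A: H8-C9 forms and H8-C8 breaks. C8-C1 rises to a double bond and C1-C7 drops to a single bond. C7-C4 rises to a double bond and N2-C9 drops to a single bond.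

B: So what do we call it?

A: The step drawn here, read from left to right, is a [1,6] shift of hydrogen from a methyl group, cis to the dipole on the far carbon of the vinyl group, to the methylene end of a vinyl azomethine ylide, giving an N-methyl-1-aminodiene.

B: How high is the saddle point of this step? And is there one number for that height, or several?

A: Take the convention first: energies are given in electronic energy at ωB97M-V/def2-TZVP//B3LYP-D3(BJ)/def2-SVP in the gas phase and a barrier is counted from the reactant at its lowest located minimum, unless something else is named. The calculation gives a barrier of 7.4 kcal/mol in electronic energy above the reactant at its lowest located minimum at ωB97M-V/def2-TZVP//B3LYP-D3(BJ)/def2-SVP in the gas phase.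

B: What happens once the molecule vibrates?

A: Zero-point energy is the vibrational energy that a molecule retains even in its lowest vibrational state. With that term included, the step has a barrier of 6.1 kcal/mol in electronic energy with zero-point energy above the reactant at its lowest located minimum at ωB97M-V/def2-TZVP//B3LYP-D3(BJ)/def2-SVP in the gas phase.

B: And as a shift?

A: The barrier, counted from the reactant at its lowest located minimum, falls by 1.3 kcal/mol when electronic energy with zero-point energy takes the place of electronic energy at B3LYP-D3(BJ)/def2-SVP in the gas phase.

B: Enthalpy next?

A: For enthalpy the step shows a barrier of 5.1 kcal/mol in enthalpy above the reactant at its lowest located minimum at ωB97M-V/def2-TZVP//B3LYP-D3(BJ)/def2-SVP in the gas phase. As a shift, the barrier, counted from the reactant at its lowest located minimum, falls by 2.3 kcal/mol when enthalpy takes the place of electronic energy at B3LYP-D3(BJ)/def2-SVP in the gas phase.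

B: Free energy?

A: The harmonic treatment gives a barrier of 7.8 kcal/mol in free energy (harmonic, 1 atm) above the reactant at its lowest located minimum at ωB97M-V/def2-TZVP//B3LYP-D3(BJ)/def2-SVP in the gas phase.

B: What about the low modes?

A: Handled after Grimme, they give a barrier of 7.4 kcal/mol in free energy (low modes after Grimme, 1 atm) above the reactant at its lowest located minimum at ωB97M-V/def2-TZVP//B3LYP-D3(BJ)/def2-SVP in the gas phase.

B: And the standard state?

A: The harmonic treatment then comes to a barrier of 7.8 kcal/mol in free energy (harmonic, 1 M) above the reactant at its lowest located minimum at ωB97M-V/def2-TZVP//B3LYP-D3(BJ)/def2-SVP in the gas phase. The Grimme treatment comes to a barrier of 7.4 kcal/mol in free energy (low modes after Grimme, 1 M) above the reactant at its lowest located minimum at ωB97M-V/def2-TZVP//B3LYP-D3(BJ)/def2-SVP in the gas phase.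

B: Now keep the structures and swap the method. What does each one give?

A: With the saddle point and the minima on both sides kept as optimised at B3LYP-D3(BJ)/def2-SVP, the barrier in electronic energy above the reactant at its lowest located minimum in the gas phase comes to 5.1 kcal/mol at B3LYP-D3(BJ)/def2-SVP, 7.8 kcal/mol at M06-2X/def2-TZVP, 6.4 kcal/mol at ωB97X-D/6-311+G(d,p), 7.0 kcal/mol at ωB97X-D/def2-TZVP and 7.4 kcal/mol at ωB97M-V/def2-TZVP.

B: Each against the method of the geometry, then?

A: Take them in turn: in electronic energy in the gas phase, the change from B3LYP-D3(BJ)/def2-SVP to M06-2X/def2-TZVP//B3LYP-D3(BJ)/def2-SVP raises the barrier, counted from the reactant at its lowest located minimum, by 2.7 kcal/mol. Next, in electronic energy in the gas phase, the change from B3LYP-D3(BJ)/def2-SVP to ωB97X-D/6-311+G(d,p)//B3LYP-D3(BJ)/def2-SVP raises the barrier, counted from the reactant at its lowest located minimum, by 1.3 kcal/mol. Then, in electronic energy in the gas phase, the change from B3LYP-D3(BJ)/def2-SVP to ωB97X-D/def2-TZVP//B3LYP-D3(BJ)/def2-SVP raises the barrier, counted from the reactant at its lowest located minimum, by 1.9 kcal/mol.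

B: Where does the step lead?

A: It has a reaction energy that comes to -31.3 kcal/mol in electronic energy between the minima at the two ends of the path at ωB97M-V/def2-TZVP//B3LYP-D3(BJ)/def2-SVP in the gas phase.

B: And with the method of the geometry?

A: It shows a reaction energy that comes to -27.3 kcal/mol in electronic energy between the minima at the two ends of the path at B3LYP-D3(BJ)/def2-SVP in the gas phase.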